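Which bonds change in this step, and what does the calculation make of its barrier?

Start from the drawing, with the groups on the reacting atoms: `Clc1cccc([C:4](=[CH2:1])[N-:2][N+:6]#[C:7]c2ccccc2)c1>>Clc1cccc([C:4]2=[N:2][N:6]=[C:7](c3ccccc3)[CH2:1]2)c1`. The step drawn here, read from left to right, is a 1,5-electrocyclisation of an N-vinyl nitrile imine.

Let us go along the reactant atom by atom. C1 is a methylene end, carrying two hydrogens and joined by a double bond to C4. C4 carries an aryl ring, a phenyl with a chlorine meta to the point of attachment, and its third link goes to N2. N2 bears the formal negative charge and has two neighbours, C4 and N6. N6 bears the formal positive charge and is joined by a triple bond to C7. C7 carries a plain phenyl ring. The reactant is therefore an open chain of five atoms, C1, C4, N2, N6 and C7, with a methylene end at one terminus and a phenyl-bearing carbon at the other.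

Now take the changes one by one. The new bond is C7-C1, and it joins the two ends of that chain. One bond forms in this step, and nothing breaks as drawn. C4-C1 drops to a single bond. N2-C4 rises to a double bond. C7-N6 drops from a triple to a double bond. The link between the two nitrogens is drawn single on both sides. The product is new in having a five-membered ring, with both formal charges gone: C1 is now a ring methylene between C4 and C7, C4 still bears the chlorinated ring, and C7 still bears the phenyl ring.

The geometries come from B3LYP-D3(BJ)/def2-SVP; the barriers, electronic energies in the gas phase, count from the reactant at its lowest located minimum. This step's barrier is 16.2 kcal/mol at B3LYP-D3(BJ)/def2-SVP and 12.9 kcal/mol at ωB97M-V/def2-TZVP: it moves by -3.3 kcal/mol. Eight of ten of the 100 steps of its class computed alike show a move between -4.6 kcal/mol and -2.9 kcal/mol, with a median of -3.4 kcal/mol: this step lies inside that span. In eight of ten or more of these steps the class's median, added to the barrier at B3LYP-D3(BJ)/def2-SVP, gave the barrier at ωB97M-V/def2-TZVP to within 1.2 kcal/mol: on a next step of the class computed alike allow for that much. This step's own sum, 12.8 kcal/mol, misses its barrier at ωB97M-V/def2-TZVP by 0.1 kcal/mol: within the allowance; taken as it is, the barrier at B3LYP-D3(BJ)/def2-SVP misses that at ωB97M-V/def2-TZVP by 3.3 kcal/mol; this step is itself among the 100 steps counted.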